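`CC(=O)[C:8]#[N+:5][S-:7].C[C:1](C)=[N:4]CC#N`

Two bonds have to be made here, C8-N4 and S7-C1, and none has to be broken outright, as you can read from the reaction: `CC(=O)[C:8]#[N+:5][S-:7].C[C:1](C)=[N:4]CC#N>>CC(=O)[C:8]1=[N:5][S:7][C:1](C)(C)[N:4]1CC#N`. The step drawn here, read from left to right, is a 1,3-dipolar cycloaddition of a nitrile sulfide to an imine. What stands on the left? In the nitrile sulfide, C8 is triply bonded to N5, and N5 is bonded to S7. N5 carries a formal positive charge and S7 a formal negative charge, while C8 bears an acetyl group. The imine has a double bond between C1 and N4. C1 bears two methyl groups, and N4 bears a cyanomethyl group. And what stands on the right? You find one neutral molecule, built on a single ring with five members. Its ring atoms are C8, N5, S7, C1 and N4, in that sequence. What has become of the multiple bonds? C8-N5, triple on the left, is drawn double on the right, and N4-C1 drops to a single bond. What surrounds each reacting atom now? C1 has four single bonds, to S7, to N4 and to its two methyl carbons. N4 has three single bonds, to C8, to C1 and to the methylene carbon of the cyanomethyl group. S7 has two single bonds, to N5 and to C1. Each reaction energy is taken between the separate, relaxed molecules of the two sides; the geometries come from B3LYP-D3(BJ)/def2-SVP and stay the same at both levels; the comparison is of electronic energies in the gas phase. At M06-2X/def2-TZVP this step's reaction energy is -45.9 kcal/mol; at ωB97M-V/def2-TZVP it is -50.8 kcal/mol; that is a shift of -4.9 kcal/mol. For this class (69 counted steps), the shift has a median of -4.5 kcal/mol, eight of ten from -5.3 kcal/mol to -3.7 kcal/mol; among those counted, this step lies inside that span. With a further step of this class in hand, the estimate of the reaction energy at ωB97M-V/def2-TZVP is the value at M06-2X/def2-TZVP less 4.5 kcal/mol, usually to within 0.8 kcal/mol (how far that span reaches from its median); it is the shift's spread that the margin measures: how near either level comes to the true value is another matter. Applied to this step, the rule turns -45.9 kcal/mol into -50.4 kcal/mol (less 4.5 kcal/mol), against -50.8 kcal/mol at ωB97M-V/def2-TZVP, 0.4 kcal/mol away, inside the margin.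

How often such an estimate holds was counted on some computed cases of the class; for further cases it may hold less often.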